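`C[C@@H:5]1[CH:6]=[C:1](C(F)(F)F)[CH2:3][C:9]1=[O:8]>>C/[CH:5]=[CH:6]\[C:1](C(F)(F)F)=[CH2:3].[C-:9]#[O+:8]`

`COc1ccc([C:1]2=[CH:6][C@@H:5](C)[C:9](=[O:8])[CH2:3]2)cc1>>COc1ccc([C:1](/[CH:6]=[CH:5]\C)=[CH2:3])cc1.[C-:9]#[O+:8]`

Read from left to right, both reactions drawn here are of one class: each is a cheletropic loss of carbon monoxide from a cyclic ketone to a diene.

The single change between the two structures is the group on C1: a trifluoromethyl group in the trifluoromethyl member, a 4-methoxyphenyl group in the 4-methoxyphenyl member. The rest of the two drawings is identical. Each starting molecule is a ketone with a ring of five carbons and one carbon-carbon double bond in that ring. Going round the ring, C9 is the carbonyl carbon, double-bonded to O8. On one side of it stands C5, the one stereocentre, which bears a methyl group and a hydrogen. On the other side stands C3, a methylene carbon. C6 links C5 to C1, and C1 closes the ring through C3.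

In both reactions two bonds break, C5-C9 and C3-C9, and the ring opens. No bond forms between atoms that were apart. C6-C1 drops to a single bond, and C5-C6 and C1-C3 each rise to a double bond. C9-O8 ends as a triple bond. The changed group sits on C1, which belongs to neither breaking bond. C1 stands next to C3, one of the two carbons that lose their bond to C9. The products are carbon monoxide, made of C9 and O8, and an open-chain diene with a methylene end at C3, the changed group on the inner carbon C1, and the methyl group on C5 at the far end.

Both kinds of energy are computed on one set of geometries, optimised at B3LYP-D3(BJ)/def2-SVP, with the harmonic frequencies from there; every barrier below is computed at B3LYP-D3(BJ)/def2-SVP in the gas phase; which barrier is the lower is said only for gaps over 1.0 kcal/mol; for either member a barrier is the height above the reactant at its lowest located minimum; the free energies are for 298.15 K, each molecule taken as an ideal gas at 1 atm.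

For the trifluoromethyl member the barrier in electronic energy is 56.6 kcal/mol, for the 4-methoxyphenyl member it is 58.1 kcal/mol: the trifluoromethyl member has the lower barrier, by 1.5 kcal/mol.

The trifluoromethyl member's barrier stands at 52.8 kcal/mol and the 4-methoxyphenyl member's at 55.3 kcal/mol in free energy: the trifluoromethyl member has the lower barrier, by 2.5 kcal/mol.

The change from electronic energy to free energy moves the trifluoromethyl member's barrier by -3.8 kcal/mol and the 4-methoxyphenyl member's by -2.8 kcal/mol; the 4-methoxyphenyl member's barrier less the trifluoromethyl member's makes a gap of +1.5 kcal/mol before the change and of +2.5 kcal/mol after, a move of 1.0 kcal/mol.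

Among 320 counted pairs that 264 reactions of the class form, a single barrier moves by a median of 3.0 kcal/mol, the gap of a pair by a median of 0.3 kcal/mol, signs left aside; eight of ten gaps stay within 0.8 kcal/mol; counted over the 131 pairs whose gap is called in electronic energy: the same order in free energy in 111, the other order in none, too close to call in 20; the count takes in this pair too.

As for a further pair of this class, the gap in free energy is usually found within 0.8 kcal/mol of the gap in electronic energy; against a gap's 0.3 kcal/mol, a barrier's own median move is 3.0 kcal/mol: twice as much or more; how true the harmonic treatment is lies outside these numbers.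

This pair's own move of the gap, 1.0 kcal/mol, lies beyond the 0.8 kcal/mol that covers eight cases of ten; the trifluoromethyl member has the lower barrier in electronic energy and in free energy alike: the order holds.

How often such an estimate holds was counted on some computed cases of the class; for further cases it may hold less often.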